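Bonds to track in `CCOC(=O)[C:7]1=[CH:10][CH2:3][S:5](=O)(=O)[CH2:9][CH:4]=[CH:2]1>>CCOC(=O)/[C:7]([CH:10]=[CH2:3])=[CH:2]/[CH:4]=[CH2:9].O=[S:5]=O`: C3-S5 and C9-S5 have to break, and the atoms that end up doubly bonded are already neighbours. As drawn, from left to right, this step is a cheletropic loss of sulfur dioxide from a 2,7-dihydrothiepine 1,1-dioxide to a hexa-1,3,5-triene whose middle double bond is cis along the chain.

The reactant is a seven-membered ring of six carbons and one sulfur. Going round it: C7, C10, C3, S5, C9, C4, C2, then back to C7. S5 carries two oxo oxygens, and its carbon neighbours are C3 and C9, both methylene carbons. The ring's two double bonds lie between C7 and C10 and between C2 and C4, and a single bond joins C7 to C2. C7 bears the ethyl ester group, while C10, C2 and C4 carry one hydrogen each.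

C3-S5 breaks and C9-S5 breaks. C3-C10 rises to a double bond, C7-C2 rises to a double bond, and C4-C9 rises to a double bond. C10-C7 drops to a single bond, and C2-C4 drops to a single bond.

New in the product is an open chain of six carbons, C3, C10, C7, C2, C4, C9, with methylene ends at C3 and C9 and the ester group on C7, at one end of the middle double bond. S5 ends up in sulfur dioxide with its two oxygens.

The two barriers told here count from the reactant at its lowest located minimum; in this class one molecule passes through the saddle point; all at B3LYP-D3(BJ)/def2-SVP, geometries and harmonic frequencies too, as an ideal gas at 298.15 K and 1 atm. The Gibbs free energy of activation is the electronic barrier plus the changes in zero-point energy and thermal enthalpy, plus the entropy term, which is minus the temperature times the change in entropy. For this step the calculation gives 20.5 kcal/mol in electronic energy and 15.9 kcal/mol in free energy: its correction is -4.6 kcal/mol. 109 steps of the class are counted: their median correction is -4.0 kcal/mol, and four of five run from -4.7 kcal/mol to -3.1 kcal/mol; this step's correction lies inside that range. With 4.0 kcal/mol taken off, the electronic barrier met the barrier in free energy within 0.9 kcal/mol in at least four of five counted steps; the same serves for a further step of the class. On this step the rule predicts 16.5 kcal/mol, the calculation finds 15.9 kcal/mol, 0.6 kcal/mol away, inside the margin.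

How often such an estimate holds was counted on some computed cases of the class; for further cases it may hold less often.

This step's electronic barrier is better taken from ωB97M-V/def2-TZVP, which on the same geometries gives 37.5 kcal/mol.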